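Question: what does the step `[CH2:3]=[N+:6]=[N-:5].COC(=O)[C:2]#[N:7]>>COC(=O)[C:2]1=[N:7][N:5]=[N:6][CH2:3]1` make of its two molecules, bond by bond, and what does the calculation say of its two sides? In `[CH2:3]=[N+:6]=[N-:5]`, C3 is a methylene end with two hydrogens, N6 carries the formal positive charge and the terminal N5 the formal negative charge. In `COC(=O)[C:2]#[N:7]`, the methyl ester group sits on C2, the carbon of the cyano group, and N7 is the terminal nitrogen of that group. As drawn, from left to right, this step is a 1,3-dipolar cycloaddition of a diazo compound to a cyano group. The product `COC(=O)[C:2]1=[N:7][N:5]=[N:6][CH2:3]1` is one molecule with a five-membered ring made of C2, N7, N5, N6 and C3. Two bonds are new: C3-C2 joins the methylene carbon to the cyano carbon, and N5-N7 joins the terminal nitrogen of the diazo group to the cyano nitrogen. No bond breaks. C3-N6 drops to a single bond. C2-N7 is a triple bond on the left and a double bond on the right. The ester group stands on the ring at C2, and C3 is the ring's methylene carbon. The product as drawn carries no formal charges.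

Each reaction energy is the difference between the separate, relaxed molecules of the two sides: what the product side has, less what the reactant side has; in this class two molecules become one; everything here is at B3LYP-D3(BJ)/def2-SVP in the gas phase, the geometries and harmonic frequencies too; 298.15 K, every species an ideal gas at 1 atm. A correction of +16.2 kcal/mol leads from this step's reaction energy of -16.8 kcal/mol in electronic energy to -0.6 kcal/mol in free energy. +13.4 kcal/mol is the entropy term by itself: two freely moving molecules have become one, which trades translation and rotation for vibration; beside the entropy term stands +2.8 kcal/mol of zero-point energy and thermal enthalpy. Leaving the class aside and counting all 22,021 computed steps in which two molecules become one, none larger than 28 non-hydrogen atoms, the median of the corrections is +18.1 kcal/mol and four in five fall between +16.1 kcal/mol and +19.7 kcal/mol; a step of an unknown class can go by this: add 18.1 kcal/mol to its electronic reaction energy, give or take 2.0 kcal/mol. That margin comes from the classes counted, most of them cycloadditions, and does not hold for every class: many steps that join two molecules add only about 15 kcal/mol. In this one class 63 steps are counted: median correction +17.2 kcal/mol, four fifths of them between +15.9 kcal/mol and +17.8 kcal/mol; this step's own correction lies inside that range. For a further step of the class: add 17.2 kcal/mol to its electronic reaction energy to obtain the one in free energy; margin 1.3 kcal/mol, that range's farthest reach from its median; a margin here is on the correction alone, not on the reaction energy's own accuracy. For this step the count of molecules alone leads to 1.3 kcal/mol, the calculation to -0.6 kcal/mol: a gap of 1.9 kcal/mol, inside the count's margin of 2.0 kcal/mol. Worked with the class's median, -16.8 kcal/mol plus 17.2 kcal/mol comes to 0.4 kcal/mol, 1.0 kcal/mol from the computed -0.6 kcal/mol, inside the class's margin of 1.3 kcal/mol; on this step the class's rule is the closer of the two.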